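A first look at the structures takes in this: `c1cccc2CCC(=Cc12)/[CH:4]=[CH:3]/C(=O)Nc1ccc(cc1)OC.[CH:7]1=[CH:5][CH:9]=[CH:8]C1>>c1cccc2C=C([C@H:4]3[C@H:7]4[CH:5]=[CH:9][C@@H:8]([C@@H:3]3C(Nc3ccc(OC)cc3)=O)C4)CCc12`. As drawn, the step is a Diels-Alder reaction. The forecaster was shown the drawings, the bonds that change, the method and the questions, and no number. The forecaster thought that cyclopentadiene would add across the C3-C4 double bond and that C3-C8 and C4-C7 would form in one step.

The drawing itself gives the atoms to watch. In the substrate, C3 carries the amide carbonyl and C4 carries the ring alkene of the fused ring system. In the cyclopentadiene, C7 and C8 are the ends of the diene and C5 and C9 are its middle. As drawn, C3-C4, C7-C5 and C9-C8 drop to single bonds and C5-C9 becomes double.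

The forecaster judged the amide to be only a modest acceptor, because the methoxyphenyl group was thought to strengthen nitrogen donation into the carbonyl. It expected the alkene to be less activated than that of an unsaturated aldehyde or ester. The forecaster reasoned that the alkene would lose extended conjugation as it pyramidalized, and that this would raise the barrier somewhat. Stacking with the large flat substituents should hold the two partners together, and the forecaster thought this gain would be partly lost at the saddle point.

For the two new bonds, the forecaster expected the alkene ends to be pulled in opposite directions. The carbonyl should polarize C4 as the electrophilic end and should favour earlier bonding at C4-C7. The conjugated alkenyl group on C4 could stabilize charge or radical character there, and it should hinder approach to C4. Both effects would favour earlier bonding at C3. The forecaster judged that the amide would keep a slight edge. It expected a nearly synchronous transition state with C4-C7 slightly shorter than C3-C8.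

OrbMol v2 (a neural network potential) produced both geometries and energies. The potential was fitted to ωB97M-V/def2-TZVPD. A small network taught on like steps at the potential's target DFT level corrected geometries and energies alike. Energies are gas-phase electronic energy, measured from the complex of the two partners. For the addition drawn above, the calculation arrives at an activation barrier of 22.8 kcal/mol. The blind forecast of 20.0 kcal/mol for the barrier lies 2.8 kcal/mol under the calculated value. The balance of the whole step is an energy change of -20.7 kcal/mol from the first minimum to the last. Just one starting arrangement and conformer of the partners was followed.

Next comes the bonding at the transition state. GFN2-xTB provided charges and Wiberg bond orders. The two new bonds show a C4-C7 bond order of 0.31 at the transition state and a C3-C8 bond order of 0.35. The alkene of the substrate has a C3-C4 bond order of 1.41. The ring of the cyclopentadiene has a C7-C5 bond order of 1.46, a C5-C9 bond order of 1.41 and a C9-C8 bond order of 1.44.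

Now the distances. The product has C4-C7 at 1.57 Å at the path's product end and a C3-C8 distance of 1.55 Å at the path's product end. The computed saddle point shows a C4-C7 length of 2.21 Å. The guess of 2.20 Å for C4-C7 is 0.01 Å shorter than the calculated value. Set side by side, C3-C8 at the transition state, 2.15 Å, is shorter than C4-C7, 2.21 Å. The forecaster's guess that C4-C7 would be the shorter of the two did not hold. The blind guess of 2.25 Å for C3-C8 at the saddle is 0.10 Å longer than the calculated value. The carbonyl group on the alkene lies away from the diene (exo), and the other approach is not told here.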